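`C[C:5](C)([C:3](=[O:6])[O-:7])[C:8](c1c(F)c(F)c(F)c(F)c1F)=[O:4]`

B: How much does the group on C8 change the barrier of this step, `C[C:5](C)([C:3](=[O:6])[O-:7])[C:8](c1c(F)c(F)c(F)c(F)c1F)=[O:4]>>C[C:5](C)=[C:8](c1c(F)c(F)c(F)c(F)c1F)[O-:4].[C:3](=[O:6])=[O:7]`?

A: That drawing is the pentafluorophenyl member. The 4-cyanophenyl member starts from `C[C:5](C)([C:3](=[O:6])[O-:7])[C:8](=[O:4])c1ccc(C#N)cc1`, with the same carboxylate, the same two methyl groups on C5 and the same ketone carbon C8. The aryl ring on C8 is the one difference.

B: Where does that ring stand relative to the reacting atoms?

A: On C8, next to C5. C3-C5 breaks, and C5 loses its bond to the carboxylate carbon. C5-C8 and C3-O7 rise to double bonds and C8-O4 drops to a single bond. The ring itself touches neither end of C3-C5.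

B: Then three things are open. How far apart do the two barriers lie? How much of its change has C3-C5 made at each transition state? And where does each step end?

A: The barrier comes first. Unless something else is named, an energy here is an electronic energy at ωB97M-V/def2-TZVP on geometries from B3LYP-D3(BJ)/ma-def2-SVP (with p functions on hydrogen) in a conductor-like polarizable continuum model of water and a barrier is counted from the reactant at its lowest located minimum; the geometries were optimised in that medium too. The calculation finds that going from the 4-cyanophenyl member to the pentafluorophenyl member lowers the barrier in electronic energy above the reactant at its lowest located minimum at ωB97M-V/def2-TZVP//B3LYP-D3(BJ)/ma-def2-SVP (with p functions on hydrogen) in a conductor-like polarizable continuum model of water by 7.0 kcal/mol, from 24.0 kcal/mol to 17.0 kcal/mol.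

B: Now the saddle points. C3-C5 is the one bond drawn as breaking, and C5 stands next to C8. How much of its change has that bond made in each member?

A: By bond order is meant the Wiberg bond order in the IAO basis, at B3LYP-D3(BJ)/ma-def2-SVP (with p functions on hydrogen). The share of its change in bond order that C3-C5 has made at the transition state of the 4-cyanophenyl member, 88%, and that at the transition state of the pentafluorophenyl member, 83%, are about the same. As for the place of the saddle point on the path, the transition state is late in both members.

B: That leaves the end of the path. Each product side carries `O=C=O` beside an anion: `CC(C)=C([O-])c1c(F)c(F)c(F)c(F)c1F` for the pentafluorophenyl member, `CC(C)=C([O-])c1ccc(C#N)cc1` for the 4-cyanophenyl member. What is the energy of the step, from the reactant to those separate molecules?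

A: For the two ends of the path, the reaction energy in electronic energy between the separate, relaxed molecules of the two sides at ωB97M-V/def2-TZVP//B3LYP-D3(BJ)/ma-def2-SVP (with p functions on hydrogen) in a conductor-like polarizable continuum model of water for the 4-cyanophenyl member, 25.4 kcal/mol, is higher than that for the pentafluorophenyl member, 17.7 kcal/mol.

B: And the barriers at the level of the geometries?

A: As computed, the barrier in electronic energy above the reactant at its lowest located minimum at B3LYP-D3(BJ)/ma-def2-SVP (with p functions on hydrogen) in a conductor-like polarizable continuum model of water for the 4-cyanophenyl member, 21.8 kcal/mol, is higher than that for the pentafluorophenyl member, 14.4 kcal/mol.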